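Question: how high is the barrier for loss of dihydrogen from the alcohol `C[C@H](C#N)CCO`, and what does the transition state look like?

The forecaster thought at once of a four-centre elimination. The drawn structures give the frame for that thought. In `C[C@H](C#N)C[CH2:6][OH:3]` the carbinol carbon C6 carries the hydrogen H6, and the oxygen O3 next to it carries the hydrogen H3. The products are the aldehyde `C[C@H](C#N)C[CH:6]=[O:3]` and the hydrogen molecule `[H][H]`. To get there, C6-H6 breaks, O3-H3 breaks, and H6-H3 forms, while C6-O3 rises to a double bond. The four reacting atoms C6, O3, H3 and H6 close a ring of four atoms at the transition state. The carbon that bears the methyl and the cyano group is joined to C6 through one methylene group.

The forecaster reasoned that two strong bonds to hydrogen have to be given up while only the new bond between the hydrogens and the second bond of the carbonyl group come back. It reasoned that orbital overlap in such a small cyclic arrangement would be poor, so that the barrier should be of the kind usual for eliminations of this type. The forecaster judged the cyano group too remote to move that barrier by an amount worth counting. For the geometry, the forecaster pictured a bond between the two hydrogens that would still be stretched against the free molecule. The bond from oxygen to hydrogen was expected to be substantially broken at the same point. The forecaster argued that the broken bonds are strong and that the product side would return little, so that the transition state should be central.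

Now to the calculation, beginning with the geometry. In the starting alcohol the optimised structure has C6-H6 at 1.11 Å at the reactant end of the path and O3-H3 at 0.96 Å. The saddle point is marked by a single imaginary frequency of 2143i cm-1, and the path has a single stage. The new bond between the hydrogens appears there as H6-H3 at 1.01 Å at the transition state, on its way to H6-H3 at 0.76 Å at the product end of the path. On this distance, the blind forecast of 1.02 Å for H6-H3 at the transition state is 0.01 Å longer than the calculated value and counts as a hit. The bond from oxygen to its hydrogen is found as O3-H3 at 1.39 Å. The forecast of 1.32 Å for O3-H3 is 0.07 Å shorter than the calculated value and counts as a hit. The third bond of the set, from carbon to hydrogen, stands as C6-H6 at 1.47 Å.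

The motion along the imaginary mode is shared among these three bonds: O3-H3 makes up 45% of the stretching of the three forming and breaking bonds in the imaginary mode, H6-H3 makes up 41% of the stretching of the three forming and breaking bonds in the imaginary mode, and C6-H6 makes up 14% of the stretching of the three forming and breaking bonds in the imaginary mode.

The next question is how far each bond has changed, and a word on the analysis is needed here: the charges are IAO charges and the bond orders are of Wiberg's kind, in the IAO basis, at B3LYP-D3(BJ)/def2-SVP. By this measure O3-H3 has covered 80% of the way to its product bond order at the transition state, and C6-H6 has covered 59% of the way to its product bond order. For the forming bond, H6-H3 has covered 26% of the way to its product bond order. The carbon-oxygen bond shows up as C6-O3 with a bond order of 1.16. The charges tell how the electrons move in the ring of reacting atoms. The hydrogen on carbon goes from a charge of 0.12 e on H6 at the reactant end of the path to a charge of -0.03 e on H6 at the transition state. The carbon itself goes from a charge of -0.03 e on C6 at the reactant end of the path to a charge of 0.18 e on C6 at the transition state. Over the whole set, on average the three forming and breaking bonds stand at 55% of their change in bond order, and the analysis assigns a synchronicity of 0.74 at the transition state. Regarding the place of the saddle point on the path, the blind forecast that the transition state would be central holds: the saddle point is central.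

The energies remain, and their convention comes before them: unless something else is named, an energy here is an electronic energy at ωB97M-V/def2-TZVP on geometries from B3LYP-D3(BJ)/def2-SVP in the gas phase, and a barrier is counted from the minimum at the reactant end of the path. Between alcohol and products the calculation gives a 24.5 kcal/mol reaction energy in electronic energy between the minima at the two ends of the path at ωB97M-V/def2-TZVP//B3LYP-D3(BJ)/def2-SVP in the gas phase. The climb to the four-membered saddle point comes out as a 90.2 kcal/mol barrier in electronic energy above the minimum at the reactant end of the path at ωB97M-V/def2-TZVP//B3LYP-D3(BJ)/def2-SVP in the gas phase. As to that height, the blind forecast of 85.0 kcal/mol for the barrier in electronic energy above the minimum at the reactant end of the path at ωB97M-V/def2-TZVP//B3LYP-D3(BJ)/def2-SVP in the gas phase lies 5.2 kcal/mol under the calculated value.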